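`N#Cc1cccc(/[N:6]=[CH:2]/[CH:8]=[N+:7]=[N-:5])c1`

An aryl group, a phenyl ring with a cyano group meta to the attachment point, sits on N6, and C2 and C8 each carry one hydrogen: `N#Cc1cccc(/[N:6]=[CH:2]/[CH:8]=[N+:7]=[N-:5])c1>>N#Cc1cccc(-[n:6]2[cH:2][cH:8][n:7][n:5]2)c1`. As drawn, from left to right, this step is a ring closure of an alpha-diazoimine to a 1,2,3-triazole. The left-hand molecule, `N#Cc1cccc(/[N:6]=[CH:2]/[CH:8]=[N+:7]=[N-:5])c1`, is an open chain running N6, C2, C8, N7, N5, with the aryl group at one end and a bare nitrogen at the other. In this chain N6 is an imine nitrogen, doubly bonded to C2, and C8 carries the diazo group. Within that group N7 bears a formal positive charge and the terminal N5, which has no substituent, bears a formal negative charge. The right-hand molecule, `N#Cc1cccc(-[n:6]2[cH:2][cH:8][n:7][n:5]2)c1`, is an uncharged triazole with an aryl group on a ring nitrogen; its five-membered ring holds three nitrogen atoms and two carbon atoms. One bond forms, N6-N5, and it joins the two ends of the chain. No bond breaks outright. N6 has two bonded neighbours in the open chain and three in the ring, and N5 goes from one neighbour to two. In a Kekulé drawing of the ring, N6-C2 and C8-N7 each drop to a single bond and C2-C8 rises to a double bond. Both formal charges of the diazo group are absent from the ring. Both reaction energies are taken between the minima at the two ends of the path, the reactant side's energy being taken off the product side's; everything here is at B3LYP-D3(BJ)/def2-SVP in the gas phase, the geometries and harmonic frequencies too; in this class one molecule becomes another. This step's reaction energy is -16.4 kcal/mol in electronic energy and -14.2 kcal/mol with zero-point energy: a correction of +2.2 kcal/mol. Zero-point energy is what vibrations hold even at absolute zero; as many molecules leave as entered, and what changes is how stiff the vibrations are. Taking every class together, over 550 computed steps in which one molecule becomes another, none larger than 23 non-hydrogen atoms, the correction has a median of +0.3 kcal/mol, and four in five lie between -1.0 kcal/mol and +2.1 kcal/mol; so a step of no known class is estimated by its electronic reaction energy unchanged, with 1.8 kcal/mol as the margin. For the 38 steps counted in this class alone the correction has a median of +2.0 kcal/mol and spans +2.0 kcal/mol to +2.2 kcal/mol in four cases of five; this step lies at the upper end of that range. The class's rule gives a further step's reaction energy with zero-point energy as its electronic reaction energy plus 2.0 kcal/mol, give or take 0.2 kcal/mol (how far that range reaches from its median); neither margin says how accurate a reaction energy is at this level: each measures the spread of the correction. On this step the coarser rule adds nothing: -16.4 kcal/mol against -14.2 kcal/mol computed, 2.2 kcal/mol apart, outside the coarser rule's margin of 1.8 kcal/mol. The class's rule yields -16.4 kcal/mol plus 2.0 kcal/mol, that is -14.4 kcal/mol, and leaves 0.2 kcal/mol to the computed -14.2 kcal/mol: inside the class's margin of 0.2 kcal/mol; on this step the class's rule is the closer of the two.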